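The forecaster could see the drawing of the molecule, the bonds that change, the level of theory and the medium; it could see no number from the calculation. The step as drawn is `COC(=O)[C@@:10]12C=[C:4](C(=O)N(C)C)[C@@H:2]([N:7]=[N:1]1)[N:8]=[N:3]2>>COC(=O)[c:10]1c[c:4](C(=O)N(C)C)[cH:2][n:7][n:1]1.[N:8]#[N:3]`. As drawn, from left to right, this step is a retro-Diels-Alder loss of dinitrogen from the bicyclic adduct of an azine and an alkyne.

In the reactant C10 and C2 are the two bridgeheads of a bicycle. Three bridges join them: the pair N3 and N8, the pair N1 and N7, and a two-carbon bridge that includes C4. C10 carries the ester group, C4 carries the dimethylamide group, and C2 carries a hydrogen. C10-N3 and N8-C2 are the two bonds that break. The N3-N8 unit leaves as dinitrogen. What stays behind is a six-membered ring with the ester and dimethylamide groups on it.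

From this drawing alone the forecaster reasoned that the product side would lie very far downhill, with free dinitrogen released and the remaining ring made aromatic. The transition state should then come early, with the two breaking bonds stretched only modestly. The same drive should keep the barrier down. The ester group on C10 was thought to withdraw electron density and weaken the bond to N3. The forecaster expected C10-N3 to stretch somewhat more than N8-C2.

The lengths are the natural place to start, since they can be pictured straight from the drawing. The optimised reactant has C10-N3 at 1.53 Å at the reactant end of the path and N8-C2 at 1.51 Å. How far do these two bonds stretch on the way up? The optimised transition state has C10-N3 at 1.73 Å at the transition state, and the forecast of 2.05 Å for C10-N3 is 0.32 Å longer than the calculated value. At C2 the same structure shows N8-C2 at 1.62 Å. The forecast of 1.95 Å for N8-C2 is 0.33 Å longer than the calculated value. This structure carries a single imaginary frequency of 372i cm-1. Of the stretching of the two breaking bonds in the imaginary mode, C10-N3 makes up 68%.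

Distances alone give a poor idea of how much of the bonding has gone. For that question, by bond order is meant the Wiberg bond order in the IAO basis, by charge the IAO charge, at B3LYP-D3(BJ)/def2-SVP. The two breaking bonds stand at a C10-N3 bond order of 0.67 at the transition state and an N8-C2 bond order of 0.77. The departing nitrogen pair has an N3-N8 bond order of 2.19, and the ring has an N7-N1 bond order of 1.85. C10-N3 has made 26% of its change in bond order, and N8-C2 has made 18% of its change in bond order. On average the two breaking bonds stand at 22% of their change in bond order. Along the path the bonds change in one stage. The blind forecast that the transition state would be early holds: the transition state is early.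

That leaves the energy of the step, and how high the climb is. Barriers are counted from the reactant at its lowest located minimum; unless something else is named they are given in electronic energy, in the gas phase, at ωB97M-V/def2-TZVP//B3LYP-D3(BJ)/def2-SVP. Over the whole step the calculation reaches a reaction energy in electronic energy between the separate, relaxed molecules of the two sides at ωB97M-V/def2-TZVP//B3LYP-D3(BJ)/def2-SVP in the gas phase that comes to -62.4 kcal/mol. For the climb to the transition state it gives a barrier of 2.0 kcal/mol in electronic energy above the reactant at its lowest located minimum at ωB97M-V/def2-TZVP//B3LYP-D3(BJ)/def2-SVP in the gas phase. The blind forecast of 9.0 kcal/mol for the barrier in electronic energy above the reactant at its lowest located minimum at ωB97M-V/def2-TZVP//B3LYP-D3(BJ)/def2-SVP in the gas phase lies 7.0 kcal/mol over the calculated value.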